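`COC(=O)C[C:6]#[N+:3][N-:8][C:7](C(C)(C)C)=[O:2]`

A: Start with what is drawn. C6 carries a methylene group, and that methylene group carries a methyl ester group. C6 is triply bonded to N3, which bears a formal plus charge. N3 is joined to N8, which bears a formal minus charge. N8 is joined to the carbonyl carbon C7, and C7 carries a tert-butyl group and the carbonyl oxygen O2.

B: So the chain runs C6, N3, N8, C7, O2, with C6 and O2 at its two ends. Write the step out for me.

A: `COC(=O)C[C:6]#[N+:3][N-:8][C:7](C(C)(C)C)=[O:2]>>COC(=O)C[c:6]1[n:3][n:8][c:7](C(C)(C)C)[o:2]1`

As drawn, from left to right, this step is a ring closure of an N-acyl nitrile imine to a 1,3,4-oxadiazole.

B: Which bonds have to change, going by the two drawings?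

A: As drawn, one bond forms, C6-O2. C7-O2 drops to a single bond, and N8-C7 rises to a double bond. C6-N3 is drawn triple on the left and stands in the ring on the right.

B: And the charges and the groups?

A: The formal charges on N3 and N8 are gone on the right. The methylene group stays on C6, and the tert-butyl group stays on C7.

B: What does the right-hand structure contain that the left-hand one lacks?

A: The product holds a five-membered ring. Its ring atoms are the whole chain that you named, and the ester group stands outside it.

B: Then let us go along the path.

A: For the numbers, the level is B3LYP-D3(BJ)/def2-SVP in the gas phase, the energies are given in electronic energy and a barrier is counted from the minimum at the reactant end of the path, unless something else is named. By bond order is meant the Wiberg bond order in the IAO basis, by charge the IAO charge. Along the path the bonds change in one stage.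

B: Where does the transition state lie?

A: The transition state lies at 25% of the stretch of the path in which the bonds change.

B: How far has C6-O2 come at that transition state?

A: At the transition state the forming bond stands at 15% of its change in bond order; under 40% counts as early and over 60% as late, so it is early; the per cent of the stretch measures something else, the place on the way.

B: How high is the transition state?

A: The climb to it comes out as a 6.6 kcal/mol barrier above the minimum at the reactant end of the path, in electronic energy at B3LYP-D3(BJ)/def2-SVP in the gas phase. Beside that stands a 4.7 kcal/mol barrier above the minimum at the reactant end of the path, in electronic energy at ωB97M-V/def2-TZVP//B3LYP-D3(BJ)/def2-SVP in the gas phase.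

B: Keep your eye on C6 and O2. What do they show further along?

A: For C6-O2, the point at 51% of the stretch of the path in which the bonds change has an electronic energy at B3LYP-D3(BJ)/def2-SVP in the gas phase of 4.0 kcal/mol above the minimum at the reactant end of the path, with 2.03 Å for C6-O2 (bond order 0.44).

B: Where on the stretch has C6-O2 made half of its change?

A: C6-O2 has made half of its change by 61% of the stretch of the path in which the bonds change.

B: Stay with C6 and O2 for one more point.

A: The point at 97% of the stretch of the path in which the bonds change has an electronic energy at B3LYP-D3(BJ)/def2-SVP in the gas phase of 21.0 kcal/mol below the minimum at the reactant end of the path, with 1.47 Å for C6-O2 (bond order 1.00). From the point at 97% of that stretch the energy has 13.3 kcal/mol yet to fall to the minimum at the product end of the path. The step has a reaction energy that comes to -34.3 kcal/mol between the minima at the two ends of the path, in electronic energy at B3LYP-D3(BJ)/def2-SVP in the gas phase. With the geometries unchanged, a better level, ωB97M-V/def2-TZVP, gives this step a reaction energy of -43.9 kcal/mol.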